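`CO/[CH:7]=[CH:4]/[CH:9]=[CH2:8].N#C/[CH:5]=[CH:6]/C#N`

A methoxy group sits on C7 and a cyano group sits on each of C5 and C6 in the reaction as drawn, `CO/[CH:7]=[CH:4]/[CH:9]=[CH2:8].N#C/[CH:5]=[CH:6]/C#N>>CO[C@H:7]1[CH:4]=[CH:9][CH2:8][C@H:5](C#N)[C@H:6]1C#N`. As drawn, from left to right, this step is a Diels-Alder reaction. The left side holds two molecules. The first, `[CH2:8]=[CH:9]/[CH:4]=[CH:7]/OC`, is a butadiene with a methoxy group at one end of its four-carbon chain: double bonds join C7 to C4 and C9 to C8, and a single bond joins C4 to C9. C8 is the methylene end of that chain, and the methoxy group and C9 are drawn trans across the double bond between C7 and C4. The second molecule, `N#C/[CH:5]=[CH:6]/C#N`, is fumaronitrile, with its two cyano groups drawn trans across the double bond between C5 and C6. The right side holds one molecule, `CO[C@H:7]1[CH:4]=[CH:9][CH2:8][C@H:5](C#N)[C@H:6]1C#N`, a cyclohexene whose six-membered ring runs through C7, C4, C9, C8, C5 and C6. C8-C5 is a new bond, and C7-C6 is a new bond. C4-C7 drops to a single bond, C8-C9 drops to a single bond, and C5-C6 drops to a single bond. C9-C4 rises to a double bond. C7, C5 and C6 are stereocentres, each drawn with a defined configuration. The energies are electronic, in the gas phase; a reaction energy is the difference between the separate, relaxed molecules of the two sides; the geometries come from B3LYP-D3(BJ)/def2-SVP and stay the same at both levels. This step's reaction energy reads -28.3 kcal/mol at B3LYP/def2-SVP and -38.2 kcal/mol at B3LYP-D3(BJ)/def2-SVP: a shift of -9.9 kcal/mol. In this class, with 4,069 steps counted, the median shift is -9.3 kcal/mol and eight of ten fall between -11.3 kcal/mol and -7.7 kcal/mol; among those counted, this step lies inside that span. For a further step in this class, the reaction energy at B3LYP-D3(BJ)/def2-SVP is estimated as the one at B3LYP/def2-SVP less 9.3 kcal/mol, usually to within 2.0 kcal/mol, as far as that span reaches from the median; such a margin covers the move from one level to the other and says nothing of the error left at the second. Applied to this step, the rule turns -28.3 kcal/mol into -37.6 kcal/mol (less 9.3 kcal/mol), against -38.2 kcal/mol at B3LYP-D3(BJ)/def2-SVP; the difference, 0.6 kcal/mol, is inside the margin.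

How often such an estimate holds was counted on some computed cases of the class; for further cases it may hold less often.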